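`O=c1o[cH:7][cH:8][cH:4][cH:9]1.CNC(=O)[CH:2]=[CH2:1]>>CNC(=O)[C@H:2]1[C@@H:9]2C(=O)O[C@@H:7]([CH:8]=[CH:4]2)[CH2:1]1`

`O=c1o[cH:7][cH:8][cH:4][cH:9]1.Cc1ccc([CH:2]=[CH2:1])cc1>>Cc1ccc([C@H:2]2[C@@H:9]3C(=O)O[C@@H:7]([CH:8]=[CH:4]3)[CH2:1]2)cc1`

As drawn, from left to right, either reaction is a Diels-Alder reaction of a 2-pyrone with an alkene.

Common to the methylcarbamoyl member and the 4-methylphenyl member is the pyrone, a six-membered ring of five carbons and one oxygen, in which a carbonyl carbon is bonded to the ring oxygen. Around this ring, C7 stands next to the ring oxygen, C9 next to the carbonyl carbon, and C8 and C4 lie between them. The alkene partner in each member has a methylene end, C1, joined by a double bond to C2, which carries a hydrogen and one further group.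

The bond changes are the same in both members. Two bonds form, C9-C2 and C7-C1, and none is drawn as breaking. C9-C4 drops to a single bond, C8-C7 drops to a single bond, and C2-C1 drops to a single bond, while C4-C8 rises to a double bond.

The one group that is changed sits on C2, an atom that gains a bond. In the methylcarbamoyl member, C2 is bonded to an amide carbonyl carbon whose nitrogen carries a methyl group and a hydrogen. In the 4-methylphenyl member, C2 is bonded to a benzene ring that carries a methyl group at the position opposite.

Each product is a bicyclic lactone with three two-atom bridges between its two bridgehead carbons. C7 and C9 are the bridgeheads, and the changed group stays on C2, in the bridge formed by C2 and C1.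

Gaps of 1.0 kcal/mol or less are left uncalled; both members' barriers are counted from the separated molecules; the numbers compared are electronic energies in the gas phase; the geometries come from B3LYP-D3(BJ)/def2-SVP for both levels.

At B3LYP-D3(BJ)/def2-SVP the barrier is 11.1 kcal/mol for the methylcarbamoyl member and 13.3 kcal/mol for the 4-methylphenyl member; between the two lies a gap of 2.2 kcal/mol, the methylcarbamoyl member being the lower.

The methylcarbamoyl member comes to a barrier of 15.6 kcal/mol at ωB97M-V/def2-TZVP, the 4-methylphenyl member to one of 18.0 kcal/mol, a gap of 2.4 kcal/mol with the methylcarbamoyl member as the lower.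

From B3LYP-D3(BJ)/def2-SVP to ωB97M-V/def2-TZVP the methylcarbamoyl member's barrier moves by +4.5 kcal/mol and the 4-methylphenyl member's by +4.7 kcal/mol; the gap, the 4-methylphenyl member's barrier less the methylcarbamoyl member's, goes from +2.2 kcal/mol to +2.4 kcal/mol: a move of 0.2 kcal/mol.

Across 178 counted pairs of 125 reactions in this class, 4.4 kcal/mol is the median size of a barrier's move and 0.5 kcal/mol that of a gap's; eight of ten gaps move by 1.1 kcal/mol or less; of the 128 pairs whose gap is called at B3LYP-D3(BJ)/def2-SVP, the order at ωB97M-V/def2-TZVP is the same in 114, the reverse in 1 and too close to call in 13; this pair is among those counted.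

Turning to a further pair of the class, the gap at ωB97M-V/def2-TZVP is usually found within 1.1 kcal/mol of the gap at B3LYP-D3(BJ)/def2-SVP; a barrier by itself moves by 4.4 kcal/mol in the median, at least twice as far as a gap (0.5 kcal/mol); what is counted is what the change of level does to a pair's gap, not the error of either level.

The gap of this pair moves by 0.2 kcal/mol, which lies within the 1.1 kcal/mol that covers eight cases of ten; the order of the two holds, with the methylcarbamoyl member the lower at B3LYP-D3(BJ)/def2-SVP as at ωB97M-V/def2-TZVP.

How often such an estimate holds was counted on some computed cases of the class; for further cases it may hold less often.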